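Bonds to make and break, reading `CC[C@@H:6]1[CH:2]=[CH:7][CH2:9][S@:4](=O)[O:5]1>>CC/[CH:6]=[CH:2]/[CH:7]=[CH2:9].O=[S:4]=[O:5]` from left to right: C9-S4 and C6-O5 break, and no two atoms that start apart end up joined. As drawn, from left to right, this step is a retro-hetero-Diels-Alder loss of sulfur dioxide from a sultine to a diene. Left side: a single six-membered ring, running C6, C2, C7, C9, S4, O5 and back to C6. S4 carries a second oxygen, double-bonded and outside the ring, and S4 is a stereocentre. C6 is a stereocentre too, bearing an ethyl group and one hydrogen. C2 and C7 share the ring's double bond, and C9 is a methylene between C7 and S4. Right side: two separate molecules. One is the open-chain diene, with the carbon chain C6, C2, C7, C9, the ethyl group on C6 and a methylene end at C9. The other is sulfur dioxide, with S4 bound to O5 and the second oxygen. New on the product side: C9-C7 rises to a double bond, C2-C6 rises to a double bond, drawn trans, and O5-S4 rises to a double bond. C7-C2 drops to a single bond. Electronic energies in the gas phase are used throughout; the geometries come from B3LYP-D3(BJ)/def2-SVP and stay the same at both levels; by reaction energy is meant the difference between the separate, relaxed molecules of the two sides. This step's reaction energy reads 7.9 kcal/mol at B3LYP/def2-SVP and 15.6 kcal/mol at B3LYP-D3(BJ)/def2-SVP; that is a shift of +7.7 kcal/mol. For this class (326 counted steps), the median shift is +7.7 kcal/mol and eight of ten fall between +6.0 kcal/mol and +8.9 kcal/mol; among those counted, this step lies inside that span. As to a further step of the class, its reaction energy at B3LYP/def2-SVP plus 7.7 kcal/mol stands for the one at B3LYP-D3(BJ)/def2-SVP, give or take 1.7 kcal/mol, as far as that span reaches from the median; what the margin covers is the shift's spread among the counted steps, not the error of either level. Worked on this step, 7.9 kcal/mol plus 7.7 kcal/mol makes 15.6 kcal/mol: the value at B3LYP-D3(BJ)/def2-SVP, to the tenth. A basis as small as def2-SVP describes oxidised sulfur poorly. This step's reaction energy is better taken from ωB97M-V/def2-TZVP, which on the same geometries gives +9.7 kcal/mol.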